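`C[C:4](=[O:2])[C:10](c1ncco1)=[C:1]=[O:7].[CH2:5]=[O:3]>>C[C:4]1=[C:10](c2ncco2)[C:1](=[O:7])[O:3][CH2:5][O:2]1`

`C[C:4](=[O:2])[C:10](C(F)(F)F)=[C:1]=[O:7].[CH2:5]=[O:3]>>C[C:4]1=[C:10](C(F)(F)F)[C:1](=[O:7])[O:3][CH2:5][O:2]1`

Taken from left to right as drawn, each of the two reactions is a [4+2] cycloaddition of an alpha-oxoketene with a carbonyl compound to a 1,3-dioxin-4-one.

The oxazol-2-yl member and the trifluoromethyl member share one frame and one partner. On the left-hand side of each stand two molecules. One is formaldehyde, in which C5 carries a double bond to O3. The other is an alpha-oxoketene, in which C10 is joined to the ketene carbon C1, itself double-bonded to O7, and to C4, which bears a methyl group and the carbonyl oxygen O2. On the right-hand side of each stands a single molecule, a six-membered ring that runs through O2, C5, O3, C1, C10 and C4, with O7 outside the ring on C1. The right-hand side has two new bonds, O2-C5 and C1-O3. No pair of bonded atoms is parted; what is gone are double bonds. O2-C4 drops to a single bond, as do C10-C1 and C5-O3, and C4-C10 rises to a double bond. The one group that is changed is the oxazol-2-yl group of the first member, which is the trifluoromethyl group in the second. On both sides it stands directly on C10, an atom whose bonds to C4 and C1 change and which lies next to C1, an end of the new bond C1-O3.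

A reaction energy is, for both members, the difference between the separate, relaxed molecules of the two sides, left-hand side subtracted from right-hand side; lower means further towards the negative; at 1.0 kcal/mol or less apart, two reaction energies are too close to call; neither kind of energy has structures of its own: structures and harmonic frequencies are those of B3LYP-D3(BJ)/def2-SVP; what is compared throughout is the reaction energy at B3LYP-D3(BJ)/def2-SVP in the gas phase; in the free energies the temperature is 298.15 K and each molecule is an ideal gas at 1 atm; both reactions join two molecules into one; the entropy lost with the free motion of two molecules enters only the free energy, with a plus sign.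

In electronic energy the reaction energy of the oxazol-2-yl member is -36.9 kcal/mol and that of the trifluoromethyl member -36.0 kcal/mol; with a difference of 0.9 kcal/mol no lower member is named.

For the reaction energy in free energy the calculation returns -18.6 kcal/mol for the oxazol-2-yl member and -17.2 kcal/mol for the trifluoromethyl member; the two differ by 1.4 kcal/mol, with the oxazol-2-yl member the lower.

On paper, the trifluoromethyl member's reaction forwards and the oxazol-2-yl member's backwards add up to an exchange, whose energy is the trifluoromethyl member's reaction energy less the oxazol-2-yl member's.

On going from electronic energy to free energy the reaction energy of the oxazol-2-yl member shifts by +18.3 kcal/mol, the one of the trifluoromethyl member by +18.8 kcal/mol; with its sign, the difference is +0.9 kcal/mol before and +1.4 kcal/mol after the change, 0.5 kcal/mol apart.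

For 824 counted pairs from 468 reactions of the class, signs aside, the median is 19.7 kcal/mol for a reaction energy's shift and 0.4 kcal/mol for a difference's change, and 0.8 kcal/mol bounds the change in eight pairs out of ten; ranking is possible in electronic energy for 551 pairs: in free energy the ranking comes out the same in 498, opposite in 3, too close to call in 50; this pair is one of the pairs counted for the class.

Given a further pair from this class, estimate the difference in free energy by the one in electronic energy; eight times out of ten the two lie within 0.8 kcal/mol; of the 551 ranked pairs the ranking survives in 498; single reaction energies are shifted at least twice as much, 19.7 kcal/mol against 0.4 kcal/mol in the median; the 0.8 kcal/mol reflects how the differences scatter, not how accurate the harmonic treatment is.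

This pair's own difference changes by 0.5 kcal/mol between the two settings, within the rule's 0.8 kcal/mol; and a ranking is possible in free energy (the oxazol-2-yl member lower) but not in electronic energy.

How often such an estimate holds was counted on some computed cases of the class; for further cases it may hold less often.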